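`C[B:6](C)[O:1][CH:7]=[CH2:4].c1csc([CH:3]=[O:2])c1`

The ring in which the bonds change has six atoms, O1, C7, C4, C3, O2 and B6, and it can be traced in the reaction as drawn: `C[B:6](C)[O:1][CH:7]=[CH2:4].c1csc([CH:3]=[O:2])c1>>C[B:6](C)[O:2][C@H:3](c1cccs1)[CH2:4][CH:7]=[O:1]`. The step drawn here, read from left to right, is an aldol addition of a boron enolate to an aldehyde over a ring of six in which boron passes from the enolate's oxygen to the aldehyde's.

Two molecules stand on the left. The boron enolate `[CH2:4]=[CH:7][O:1][B:6](C)C` has its vinyl group on O1, with C7 as the carbon bonded to O1 and C4 as the terminal methylene carbon, and B6 carries two methyl groups. The aldehyde `[O:2]=[CH:3]c1cccs1` has its formyl group, made up of C3 and O2, on the thiophene carbon next to sulfur. One molecule stands on the right, the product `C[B:6](C)[O:2][C@@H:3]([CH2:4][CH:7]=[O:1])c1cccs1`. Two bonds are new in it: C4-C3 forms between the methylene carbon of the enolate and the aldehyde carbon, and B6-O2 forms between boron and the oxygen of the aldehyde. One bond is gone: O1-B6 breaks. C4-C7 drops to a single bond, O2-C3 drops to a single bond, and C7-O1 rises to a double bond. C7 and O1 make up the aldehyde group of the product. C3, which bears the thiophene ring, is a stereocentre in the product, drawn as one of its two mirror-image forms. The ring at the transition state is a chair.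

Everything here is at B3LYP-D3(BJ)/def2-SVP in the gas phase, the geometries and harmonic frequencies too; in this class two molecules become one; both reaction energies are taken between the separate, relaxed molecules of the two sides, the reactant side's energy being taken off the product side's; the free energies refer to 298.15 K and to ideal gases at 1 atm each; by the entropy term is meant minus the temperature times the step's change of entropy: plus where entropy falls, minus where it rises. For this step the calculation gives a reaction energy of -22.9 kcal/mol in electronic energy and of -8.1 kcal/mol in free energy: its correction is +14.8 kcal/mol. By itself the entropy term is +12.5 kcal/mol: of two molecules' translation and rotation only one molecule's is left in the product; beside the entropy term stands +2.3 kcal/mol of zero-point energy and thermal enthalpy. Over 30,148 computed steps of every class in which two molecules become one (up to 28 non-hydrogen atoms), the corrections centre on a median of +18.1 kcal/mol, with four in five between +16.0 kcal/mol and +19.8 kcal/mol; without a class to go by, the rule by the count of molecules gives the estimate: the electronic reaction energy plus 18.1 kcal/mol, with a margin of 2.1 kcal/mol. The margin is too narrow for some kinds of joining, though, whose correction is only about 15 kcal/mol. Taken by itself, this class has 70 counted steps with a median correction of +16.3 kcal/mol, and +15.0 kcal/mol to +16.9 kcal/mol holds four in five; the step told here stands under that range. Knowing the class sharpens the estimate: add 16.3 kcal/mol to the electronic reaction energy of a further step to reach the one in free energy, margin 1.3 kcal/mol, that range's farthest reach from its median, which covers at least four in five of the counted steps; neither margin says how accurate a reaction energy is at this level: each measures the spread of the correction. For this step the estimate by the count of molecules is -4.8 kcal/mol, the computed value -8.1 kcal/mol: 3.3 kcal/mol away, outside the count's margin of 2.1 kcal/mol. With the class known, -22.9 kcal/mol plus 16.3 kcal/mol comes to -6.6 kcal/mol, which leaves 1.5 kcal/mol to the computed -8.1 kcal/mol, outside the class's margin of 1.3 kcal/mol; the nearer estimate is the class's.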